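`Br[c:2]1o[cH:4][cH:1][cH:5]1.C1COC([CH:3]=[O:6])O1`

The ring in which the bonds change has six atoms, C2, C5, C1, C4, O6 and C3, in the step `Br[c:2]1o[cH:4][cH:1][cH:5]1.C1COC([CH:3]=[O:6])O1>>Br[C@@:2]12O[C@@H:4]([CH:1]=[CH:5]1)[O:6][C@@H:3]2C1OCCO1`. Four of them are carbons of the five-membered ring of `Br[c:2]1[cH:5][cH:1][cH:4]o1`: C2 carries the bromine, C4 carries a hydrogen, and both are joined to the ring oxygen, which stays bonded to each of them in the product. The other two are the carbon and the oxygen of the carbonyl group of `[O:6]=[CH:3]C1OCCO1`, where C3 also carries the five-membered ring with its two oxygens.

Two bonds form: C2-C3 and C4-O6. C3-O6 drops to a single bond, C2-C5 and C1-C4 each drop to a single bond, and C5-C1 rises to a double bond.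

The step drawn here, read from left to right, is a hetero-Diels-Alder reaction of a diene with a heterodienophile.

What is open is a number. How high is the barrier of this step, and how does the answer depend on the kind of energy quoted and on the point where the count begins?

Unless the sentence names something else, read every energy as electronic energy at ωB97M-V/def2-TZVP on geometries from B3LYP-D3(BJ)/def2-SVP in the gas phase and every barrier as measured from the separated molecules. For the saddle point the calculation finds a 20.9 kcal/mol barrier at ωB97M-V/def2-TZVP//B3LYP-D3(BJ)/def2-SVP in the gas phase, in electronic energy, above the separated molecules.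

What happens once zero-point energy enters? The count then comes to a 22.4 kcal/mol barrier at ωB97M-V/def2-TZVP//B3LYP-D3(BJ)/def2-SVP in the gas phase, in electronic energy with zero-point energy, above the separated molecules.

And enthalpy? This kind of energy carries a 21.6 kcal/mol barrier at ωB97M-V/def2-TZVP//B3LYP-D3(BJ)/def2-SVP in the gas phase, in enthalpy, above the separated molecules.

Free energy is the next question. Its harmonic form brings a 36.4 kcal/mol barrier at ωB97M-V/def2-TZVP//B3LYP-D3(BJ)/def2-SVP in the gas phase, in free energy (harmonic, 1 atm), above the separated molecules. Treated after Grimme, the low modes give a 36.8 kcal/mol barrier at ωB97M-V/def2-TZVP//B3LYP-D3(BJ)/def2-SVP in the gas phase, in free energy (low modes after Grimme, 1 atm), above the separated molecules.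

The standard state of a free energy for dissolved molecules is the fixed reference concentration to which each species is referred, in place of a reference pressure. How high do the two free energies stand on that reference? The harmonic treatment yields a 34.5 kcal/mol barrier at ωB97M-V/def2-TZVP//B3LYP-D3(BJ)/def2-SVP in the gas phase, in free energy (harmonic, 1 M), above the separated molecules, and the treatment after Grimme yields a 34.9 kcal/mol barrier at ωB97M-V/def2-TZVP//B3LYP-D3(BJ)/def2-SVP in the gas phase, in free energy (low modes after Grimme, 1 M), above the separated molecules.

Up to here every count began at the separated molecules. From where else can the count begin, and how high is the same saddle point then? The calculation reports a 25.0 kcal/mol barrier at ωB97M-V/def2-TZVP//B3LYP-D3(BJ)/def2-SVP in the gas phase, in electronic energy, above the complex of the two partners. The free energy from this zero is a 29.5 kcal/mol barrier at ωB97M-V/def2-TZVP//B3LYP-D3(BJ)/def2-SVP in the gas phase, in free energy (harmonic, 1 atm), above the complex of the two partners.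

Where does the step lead? The step has a 0.2 kcal/mol reaction energy at ωB97M-V/def2-TZVP//B3LYP-D3(BJ)/def2-SVP in the gas phase, in electronic energy, between the minima at the two ends of the path. The path has a 6.0 kcal/mol reaction energy at B3LYP-D3(BJ)/def2-SVP in the gas phase, in electronic energy, between the minima at the two ends of the path.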